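In `[CH:2]#[N+:1][NH-:5]` three atoms stand in a row: the carbon C2, which bears one hydrogen, the central nitrogen N1 with a formal positive charge, and the terminal nitrogen N5, which bears one hydrogen and a formal negative charge. In `C/[CH:8]=[CH:4]/C=O` the double bond C4-C8 carries a methyl group on C8 and a formyl group on C4, the two on opposite sides of the double bond as drawn. The product `C[C@H:8]1[NH:5][N:1]=[CH:2][C@@H:4]1C=O` shows where the ends meet. C2-C4 forms, which joins the carbon end of the three-atom unit to the alkene carbon next to the formyl group. N5-C8 forms, which joins the nitrogen end to the carbon that bears the methyl group. C2-N1, drawn triple in the reactant, drops to a double bond, and C4-C8 drops to a single bond. At the saddle point the reacting atoms C2, N1, N5, C8 and C4 form a ring of five atoms, and the formyl group there is s-trans to the reacting double bond C4-C8.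

The saddle point and the minima on both sides were optimised at B3LYP-D3(BJ)/def2-SVP in the gas phase; every other level enters as a single point on those structures. How high is the barrier at the level of the geometries? What does each of the other levels give for it, and how much does the number differ from one level to another? A convention for the energies is needed at this point: what follows is electronic energy at B3LYP-D3(BJ)/def2-SVP in the gas phase wherever nothing else is named, with each barrier counted from the separated molecules.

For the approach of the two molecules the optimisation yields a 2.9 kcal/mol barrier in electronic energy above the separated molecules at B3LYP-D3(BJ)/def2-SVP in the gas phase. Next come the single points, two pairs of them, each pair sharing one functional name. The saddle point then stands at a 3.7 kcal/mol barrier in electronic energy above the separated molecules at M06-2X/6-31G(d)//B3LYP-D3(BJ)/def2-SVP in the gas phase. The partner of that single point has a 4.7 kcal/mol barrier in electronic energy above the separated molecules at M06-2X/6-311+G(d,p)//B3LYP-D3(BJ)/def2-SVP in the gas phase. The remaining pair is taken in the same way. The calculation finds a 5.4 kcal/mol barrier in electronic energy above the separated molecules at ωB97X-D/def2-SVP//B3LYP-D3(BJ)/def2-SVP in the gas phase. The series of barriers closes with a 5.9 kcal/mol barrier in electronic energy above the separated molecules at ωB97X-D/6-311+G(d,p)//B3LYP-D3(BJ)/def2-SVP in the gas phase.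

The reaction energies are a separate matter. The ring closure comes with a -58.1 kcal/mol reaction energy in electronic energy between the separate, relaxed molecules of the two sides at B3LYP-D3(BJ)/def2-SVP in the gas phase. Two of the single points are set beside it, with a -63.2 kcal/mol reaction energy in electronic energy between the separate, relaxed molecules of the two sides at M06-2X/6-311+G(d,p)//B3LYP-D3(BJ)/def2-SVP in the gas phase and a -63.1 kcal/mol reaction energy in electronic energy between the separate, relaxed molecules of the two sides at ωB97X-D/6-311+G(d,p)//B3LYP-D3(BJ)/def2-SVP in the gas phase.

There remain the shifts of the barrier, in the same order of levels. Set against B3LYP-D3(BJ)/def2-SVP, M06-2X/6-31G(d)//B3LYP-D3(BJ)/def2-SVP moves the barrier, counted from the separated molecules, by 0.8 kcal/mol, which counts as about the same, both in electronic energy in the gas phase. Set against B3LYP-D3(BJ)/def2-SVP, M06-2X/6-311+G(d,p)//B3LYP-D3(BJ)/def2-SVP raises the barrier, counted from the separated molecules, by 1.8 kcal/mol, both in electronic energy in the gas phase. Set against B3LYP-D3(BJ)/def2-SVP, ωB97X-D/def2-SVP//B3LYP-D3(BJ)/def2-SVP raises the barrier, counted from the separated molecules, by 2.5 kcal/mol, both in electronic energy in the gas phase. Set against B3LYP-D3(BJ)/def2-SVP, ωB97X-D/6-311+G(d,p)//B3LYP-D3(BJ)/def2-SVP raises the barrier, counted from the separated molecules, by 2.9 kcal/mol, both in electronic energy in the gas phase.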